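The structures come first: `Oc1c(N(C[CH:9]=[CH2:3])C(Nc2ccccc2)=O)[c:8]cc(c1)C#N>>[CH2:3]1[c:8]2cc(C#N)cc(O)c2N(C[CH:9]1)C(Nc1ccccc1)=O`. C8 is a ring carbon with an open valence and no hydrogen. One neighbour of C8 is the ring carbon that carries the nitrogen, and the hydroxyl group stands on the next ring carbon beyond that. The other neighbour of C8 is a ring carbon with a hydrogen, and the cyano group sits on the carbon after it. The nitrogen bears two further groups: a carbonyl group joined to a second nitrogen with a phenyl ring, and the allyl group, whose inner alkene carbon is C9 and whose terminal methylene is C3. C3 carries only hydrogens besides its bond to C9.

As drawn, the step is a closure of a six-membered ring by an aryl radical onto an allyl group.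

What has to change? C3-C8 forms, and C3-C9 becomes single, which leaves the open valence on C9 in the product. No bond is drawn as breaking.

How long is the alkene bond to begin with? The reactant has C3-C9 at 1.32 Å at the reactant end of the path. How close must C3 and C8 come at the saddle point, and what has happened to the alkene bond there? The computed saddle point shows a C3-C8 distance of 2.32 Å in the transition structure, beside C3-C9 at 1.35 Å at the saddle point. And once the ring is closed? The optimised structure shows C3-C8 of length 1.51 Å at the path's product end, with C3-C9 of length 1.49 Å at the end of the path.

Lengths carry no energy, so what does the closure cost?

The energies and coordinates were produced by a neural network potential, OrbMol v2. For what comes next, counting starts at the path's first minimum, in gas-phase electronic energy.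

For this ring closure the computation gives a barrier of 3.5 kcal/mol. Where does the step finish in energy? The closure comes with a reaction energy of -39.7 kcal/mol, between the two end minima. One starting conformer lies behind the barrier. The potential aims to copy ωB97M-V/def2-TZVPD.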